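`Cl[C:5]([CH:6]=[CH2:8])=[CH2:1].O=[N+]([O-])/[CH:4]=[CH:2]/C(F)(F)F`

Note to self on this series: when the group on C5 of the diene is swapped, which quantity at the transition state changes along with the barrier?

Start from the drawing, here for the chloro member: `Cl[C:5]([CH:6]=[CH2:8])=[CH2:1].O=[N+]([O-])/[CH:4]=[CH:2]/C(F)(F)F>>O=[N+]([O-])[C@H:4]1[CH2:8][CH:6]=[C:5](Cl)[CH2:1][C@@H:2]1C(F)(F)F`. The diene is `[CH2:8]=[CH:6][C:5](=[CH2:1])Cl` and the dienophile is `O=[N+]([O-])/[CH:4]=[CH:2]/C(F)(F)F`, the same molecule in all five members. On the dienophile, C4 carries the nitro group and C2 carries the trifluoromethyl group. Two bonds form, C8-C4 and C1-C2, and they join the two methylene ends of the diene to the two alkene carbons of the partner. C4-C2 drops to a single bond. C5-C1 and C8-C6 each drop to a single bond as well, and C6-C5 rises to a double bond. The reacting atoms form a ring of six atoms at the transition state.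

What differs? Only the group on C5. Besides the chloro diene, the series holds the fluoro diene `[CH2:8]=[CH:6][C:5](=[CH2:1])F`, the bromo diene `[CH2:8]=[CH:6][C:5](=[CH2:1])Br`, the methyl diene `[CH2:8]=[CH:6][C:5](=[CH2:1])C` and the methoxy diene `[CH2:8]=[CH:6][C:5](=[CH2:1])OC`. The group never sits on a carbon that takes up a new bond. C5 is an inner carbon of the diene, one bond from C1 and two bonds from C8. Sorting by the atom attached to C5 gives three groups: a halogen atom in the chloro, fluoro and bromo members, a carbon atom in the methyl member, and an oxygen atom, itself capped by a carbon, in the methoxy member. Worth keeping these three groups in mind while reading everything below.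

Now for energies, and a convention to fix once: unless something else is named, an energy here is an electronic energy at ωB97M-V/def2-TZVP on geometries from B3LYP-D3(BJ)/def2-SVP in the gas phase and a barrier is counted from the separated molecules. How high is the climb for each diene? In rising order of the barrier in electronic energy above the separated molecules at ωB97M-V/def2-TZVP//B3LYP-D3(BJ)/def2-SVP in the gas phase: the methoxy member, 10.2 kcal/mol, and the methyl member, 11.1 kcal/mol, about the same; the bromo member, 12.7 kcal/mol, and the chloro member, 12.7 kcal/mol, and the fluoro member, 13.2 kcal/mol, about the same. Across the five the calculation has a range of 3.0 kcal/mol between the lowest and the highest value of the barrier in electronic energy above the separated molecules at ωB97M-V/def2-TZVP//B3LYP-D3(BJ)/def2-SVP in the gas phase in the series. Beside it stands a range of 4.5 kcal/mol between the lowest and the highest value of the barrier in electronic energy above the separated molecules at B3LYP-D3(BJ)/def2-SVP in the gas phase in the series.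

So what else changes from member to member? One quantity at a time, beginning at the far end of the path. The product as drawn for the methoxy member is `CO[C:5]1=[CH:6][CH2:8][C@@H:4]([N+](=O)[O-])[C@H:2](C(F)(F)F)[CH2:1]1`, a ring of six atoms with its double bond between C5 and C6. All five products share that ring and differ only in the group on C5. Does the reaction energy shift when that group is swapped? The chloro case comes with a reaction energy for the chloro member of -55.1 kcal/mol in electronic energy between the separate, relaxed molecules of the two sides at ωB97M-V/def2-TZVP//B3LYP-D3(BJ)/def2-SVP in the gas phase. Next comes a reaction energy for the fluoro member of -54.2 kcal/mol in electronic energy between the separate, relaxed molecules of the two sides at ωB97M-V/def2-TZVP//B3LYP-D3(BJ)/def2-SVP in the gas phase. The bromo case has a reaction energy for the bromo member of -55.2 kcal/mol in electronic energy between the separate, relaxed molecules of the two sides at ωB97M-V/def2-TZVP//B3LYP-D3(BJ)/def2-SVP in the gas phase. The methyl case carries a reaction energy for the methyl member of -55.7 kcal/mol in electronic energy between the separate, relaxed molecules of the two sides at ωB97M-V/def2-TZVP//B3LYP-D3(BJ)/def2-SVP in the gas phase. Then there is a reaction energy for the methoxy member of -55.4 kcal/mol in electronic energy between the separate, relaxed molecules of the two sides at ωB97M-V/def2-TZVP//B3LYP-D3(BJ)/def2-SVP in the gas phase.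

Back to the saddle point itself, and to the two new bonds, taken one at a time. How long is C8-C4 there? In rising order of the length of C8-C4 at the transition state: the bromo member, 2.40 Å, and the chloro member, 2.42 Å, and the fluoro member, 2.42 Å, and the methyl member, 2.42 Å, about the same; the methoxy member, 2.70 Å. Now the other new bond, C1-C2, the one on the side of the diene where C5 is a direct neighbour. The halogen cases show a C1-C2 distance of 2.20 Å at the transition state of the chloro member, a C1-C2 distance of 2.19 Å at the transition state of the fluoro member and a C1-C2 distance of 2.21 Å at the transition state of the bromo member. The remaining two show a C1-C2 distance of 2.19 Å at the transition state of the methyl member and a C1-C2 distance of 2.16 Å at the transition state of the methoxy member.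

Distances are one view of these structures, and bond orders are the other. The bond orders are of Wiberg's kind, in the IAO basis, at B3LYP-D3(BJ)/def2-SVP. What share of its change in bond order has C8-C4 made at the saddle point? In rising order of the share of its change in bond order that C8-C4 has made at the transition state: the methoxy member, 12%; the fluoro member, 23%, and the methyl member, 23%, and the chloro member, 24%, and the bromo member, 25%, about the same. And on the C1-C2 side? For the chloro and fluoro cases, C1-C2 has covered 38% of the way to its product bond order at the transition state of the chloro member, and C1-C2 has covered 38% of the way to its product bond order at the transition state of the fluoro member. For the remaining three, C1-C2 has covered 37% of the way to its product bond order at the transition state of the bromo member, C1-C2 has covered 37% of the way to its product bond order at the transition state of the methyl member and C1-C2 has covered 37% of the way to its product bond order at the transition state of the methoxy member.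

One member gets a line of its own here: at the transition state of the methoxy member, C8-C4 is less advanced than C1-C2. Where on the path do these saddle points stand? The transition state is early in all five members.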